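The forecaster saw the structures, the bonds that change, the level and the medium. It saw no number from the calculation. I put myself in that seat and write the step down as drawn: `c1ccc2c(N(C[C@H](OC2)n2c3c(nc2)nc(n[c:2]3[Cl:8])Cl)S(c2c(cccc2)[N+]([O-])=O)(=O)=O)c1.c1c[c:3](ccc1F)[O-:4]>>N1(C[C@@H](n2c3[c:2]([O:4][c:3]4ccc(cc4)F)nc(Cl)nc3nc2)OCc2ccccc12)S(c1c([N+]([O-])=O)cccc1)(=O)=O.[Cl-:8]`. In kind, the step is an attack by an anion at a halogen-bearing aromatic carbon.

I read the left side first. The substrate carries a six-membered ring with two nitrogens, fused to a five-membered ring. C2 belongs to the six-membered ring and bears Cl8. A second chlorine stands on the same ring. In the 4-fluorophenoxide, O4 carries the negative charge and is bonded to C3. Now the right side. O4 bridges C2 and C3 in the product, and Cl8 stands alone as chloride. One bond forms: C2-O4. One bond breaks: C2-Cl8.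

How high, and how long? I take up the forecaster's reasoning. The forecaster reasoned that C2 was strongly activated by the ring nitrogens and the second chlorine. The forecaster judged the 4-fluorophenoxide a delocalised and moderately weak nucleophile, so the attack should have a barrier. O4 would have to give up its charge delocalisation, and C2 would have to pyramidalise. The forecaster thought the ring nitrogens would absorb the negative charge well, and that this should keep the cost down. The forecaster judged chloride a good leaving group, so any addition adduct should be shallow. The forecaster pictured C2-O4 at the transition state as largely formed but long. It expected C2-Cl8 to be stretched at the saddle point and the leaving group to have begun its departure.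

I leave the forecast there and turn to the calculation. The origin of the energies and coordinates is a neural network potential named OrbMol v2. One convention comes next: the zero is the two partners' complex, in gas-phase electronic energy.

How high is the climb? The computation shows a barrier of 5.7 kcal/mol. The blind guess of 9.0 kcal/mol for the barrier lies 3.3 kcal/mol over the calculated value. For the step as a whole, I note a reaction energy of -28.0 kcal/mol, from start to end of the path, where the products remain together as one complex. One conformer and arrangement of the partners was followed, and a lower one may exist.

Now the structure of the saddle point. The charges and the Wiberg bond orders are those of GFN2-xTB. I check the two partners. The substrate has taken up electron density at the saddle point, and the 4-fluorophenoxide has given up electron density at the saddle point. I move on to the bonds. The saddle point shows a C2-O4 bond order of 0.38 at the saddle and a C2-Cl8 bond order of 0.90. Beside them stands a C3-O4 bond order of 1.20.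

Now the forming bond. On the product side I find C2-O4 at 1.34 Å in the path's last minimum. The computed saddle point shows C2-O4 measuring 1.93 Å at the saddle. The guess of 1.92 Å for C2-O4 is 0.01 Å shorter than the calculated value.

I finish with the breaking bond. The reactant side has C2-Cl8 of length 1.72 Å in the path's first minimum. The saddle point shows C2-Cl8 of length 1.78 Å at the saddle point. The forecast of 1.90 Å for C2-Cl8 is 0.12 Å longer than the calculated value. The potential was fitted to ωB97M-V/def2-TZVPD. A shift fitted to DFT on like steps lowered the energy of the saddle point by three tenths of a kcal/mol.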